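Notes to self on the silicon shift. The reaction as drawn for the 4-nitrophenyl member: `O=[N+]([O-])c1ccc([SiH2:3][CH2:6][C:2]#[N:7])cc1>>O=[N+]([O-])c1ccc([SiH2:3][N:7]=[C:2]=[CH2:6])cc1`. On the left, Si3 carries two hydrogens, an aryl ring and a methylene end, C6. C6 is joined to C2, and C2 is joined to N7 by the triple bond of a cyano group. On the right, Si3 sits on N7, and C6, C2 and N7 are linked by two double bonds. Si3-N7 forms and Si3-C6 breaks, and C6-C2 gains double-bond character. The second member is `COc1ccccc1[SiH2:3][CH2:6][C:2]#[N:7]`, the 2-methoxyphenyl member. The two differ only in the group on Si3. In the 4-nitrophenyl member, the nitro group stands on the ring carbon opposite the one bonded to Si3. In the 2-methoxyphenyl member, the methoxy group stands on the ring carbon next to that one. So the change sits directly on an atom that gains one bond and loses another.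

The forecaster reasoned that a silicon with a stronger pull on electrons would take the extra contact from N7 more willingly. The forecaster thought the 4-nitrophenyl group would leave Si3 poorer in electrons. It reasoned that the donating oxygen of the 2-methoxyphenyl group would do the opposite, and that this oxygen could settle the reactant through a weak contact with silicon. The forecaster expected the 4-nitrophenyl member to have the lower barrier. It also judged how strongly an aryl ring would pass such an effect on to silicon and put a figure on the gap.

Energies are given in electronic energy at ωB97M-V/def2-TZVP//B3LYP-D3(BJ)/def2-SVP in the gas phase, unless something else is named, and a barrier is counted from the reactant at its lowest located minimum. The blind forecast that the 4-nitrophenyl member would have the lower barrier holds: the barrier in electronic energy above the reactant at its lowest located minimum at ωB97M-V/def2-TZVP//B3LYP-D3(BJ)/def2-SVP in the gas phase for the 2-methoxyphenyl member, 56.0 kcal/mol, is higher than that for the 4-nitrophenyl member, 51.3 kcal/mol. On the size of the gap, the blind forecast of 2.0 kcal/mol for the gap by which the 4-nitrophenyl member would lie below the other, both barriers taken in electronic energy above the reactant at its lowest located minimum at ωB97M-V/def2-TZVP//B3LYP-D3(BJ)/def2-SVP in the gas phase, came out 2.7 kcal/mol too small. In the calculation itself, the barrier in electronic energy above the reactant at its lowest located minimum at ωB97M-V/def2-TZVP//B3LYP-D3(BJ)/def2-SVP in the gas phase of the 4-nitrophenyl member lies 4.7 kcal/mol below that of the 2-methoxyphenyl member.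

Now the two transition states, one bond at a time. The group sits on Si3, and both changing bonds end at that atom. Take the incoming nitrogen. Si3-N7 at the transition state of the 4-nitrophenyl member, 2.21 Å, is shorter than that bond at the transition state of the 2-methoxyphenyl member, 2.26 Å. At the other end of the shift, Si3-C6 at the transition state of the 2-methoxyphenyl member, 2.43 Å, is longer than that bond at the transition state of the 4-nitrophenyl member, 2.39 Å.

For how far each bond has come, note that the bond orders are of Wiberg's kind, in the IAO basis, at B3LYP-D3(BJ)/def2-SVP. Read within each member, at the transition state of the 4-nitrophenyl member, Si3-C6 is further along than Si3-N7, and at the transition state of the 2-methoxyphenyl member, Si3-N7 is less advanced than Si3-C6. Across the pair of bonds, the mean share of their change in bond order that the two forming and breaking bonds have made at the transition state of the 2-methoxyphenyl member, 49%, and that at the transition state of the 4-nitrophenyl member, 50%, are about the same. How evenly the bonds move is a separate question: the synchronicity at the transition state of the 2-methoxyphenyl member, 0.48, is smaller than that at the transition state of the 4-nitrophenyl member, 0.55. As for the place along the path, the transition state is central in both members. For the end of the step, the reaction energy in electronic energy between the reactant and the product, each at its lowest located minimum at ωB97M-V/def2-TZVP//B3LYP-D3(BJ)/def2-SVP in the gas phase for the 2-methoxyphenyl member, 10.8 kcal/mol, and that for the 4-nitrophenyl member, 9.9 kcal/mol, are about the same. Last, for the geometry calculation itself, the barrier in electronic energy above the reactant at its lowest located minimum at B3LYP-D3(BJ)/def2-SVP in the gas phase for the 2-methoxyphenyl member, 59.2 kcal/mol, is higher than that for the 4-nitrophenyl member, 54.6 kcal/mol.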